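Follow the step `[CH2:6]=[NH+:8][CH2-:5].CC(=O)N[CH:7]=[CH2:3]>>CC(=O)N[C@@H:7]1[CH2:5][NH:8][CH2:6][CH2:3]1` along its path from the reactant end to the product end, and state where its transition state lies and how high it stands.

Two bonds have to be made and no bond has to be broken: C6-C3 forms, and C5-C7 forms. C6-N8 drops to a single bond, and C3-C7 drops to a single bond.

The dipole `[CH2:6]=[NH+:8][CH2-:5]` is a chain of three atoms with N8 in the middle, C6 doubly bonded to N8 and C5 singly bonded to N8. It has a positive formal charge on N8 and a negative formal charge on C5. The alkene `CC(=O)N[CH:7]=[CH2:3]` has its double bond between C3 and C7. C3 is a methylene end, and C7 carries the acetamido group through its nitrogen. So C3 goes with C6, and C7, the carbon with the acetamido group, goes with C5. The product `CC(=O)N[C@@H:7]1[CH2:5][NH:8][CH2:6][CH2:3]1` holds a ring of five atoms, read around the ring as C7, C5, N8, C6 and C3. The acetamido group stays on C7, and N8 is now a neutral ring nitrogen.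

The step drawn here, read from left to right, is a 1,3-dipolar cycloaddition of an azomethine ylide to an alkene.

The reacting atoms form a ring of five atoms at the transition state, and that transition state is exo. For the energies, unless something else is named, an energy here is an electronic energy at B3LYP-D3(BJ)/def2-SVP in the gas phase and a barrier is counted from the complex of the two partners. For the bonds, bond orders are Wiberg bond orders in the IAO basis. The path runs in one stage.

Where does the transition state lie? The transition state is reached at 32% of the stretch of the path in which the bonds change. The atoms to look at there are C6, C3, C5 and C7: the point at 32% of the stretch of the path in which the bonds change has an electronic energy at B3LYP-D3(BJ)/def2-SVP in the gas phase of 4.1 kcal/mol above the complex of the two partners, with 2.34 Å for C6-C3 (bond order 0.31), 2.57 Å for C5-C7 (0.24).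

How high does the transition state stand? The calculation gives a barrier of 4.1 kcal/mol above the complex of the two partners, in electronic energy at B3LYP-D3(BJ)/def2-SVP in the gas phase. Beside it stands a barrier of 5.5 kcal/mol above the complex of the two partners, in electronic energy at ωB97M-V/def2-TZVP//B3LYP-D3(BJ)/def2-SVP in the gas phase.

Is this transition state early or late? Early or late is judged here by the bond orders: on average the two forming bonds have come 25% of their way at the transition state (early under 40%, late over 60%), which makes it early; the place on the way, in per cent of the stretch, is a second measure.

Then the atoms to look at are again C6, C3, C5 and C7: the point at 98% of the stretch of the path in which the bonds change has an electronic energy at B3LYP-D3(BJ)/def2-SVP in the gas phase of 45.1 kcal/mol below the complex of the two partners, with 1.58 Å for C6-C3 (bond order 0.97), 1.81 Å for C5-C7 (0.87).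

The point at 98% of that stretch is not the path's end: its energy stands 10.5 kcal/mol above the minimum at the product end of the path. The step has a reaction energy of -55.6 kcal/mol between the minima at the two ends of the path, in electronic energy at B3LYP-D3(BJ)/def2-SVP in the gas phase. For steps of this kind the more reliable ωB97M-V/def2-TZVP puts the reaction energy about 9 kcal/mol lower than B3LYP-D3(BJ)/def2-SVP does, which would make it about -65 kcal/mol for this step.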